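Read from left to right, the drawing `FC(F)(F)C(F)(F)[CH:10]=[CH2:8].CC(C)[C:6](=[O:5])[O:1][OH:3]>>FC(F)(F)C(F)(F)[C@@H:10]1[CH2:8][O:3]1.CC(C)[C:6]([OH:5])=[O:1]` puts a pentafluoroethyl group on the alkene carbon C10, two hydrogens on the terminal alkene carbon C8, and an isopropyl group on the carbonyl carbon C6 of the peracid. As drawn, from left to right, this step is an epoxidation of an alkene by a peracid (the Prilezhaev reaction). The alkene is `[CH2:8]=[CH:10]C(F)(F)C(F)(F)F`, with C10 bearing one hydrogen besides its fluorinated group. The carbon attached to C10 carries two fluorines and a trifluoromethyl group. The peracid is `CC(C)[C:6](=[O:5])[O:1][OH:3]`: C6 is doubly bonded to O5 and singly bonded to O1, O1 is joined to O3, and O3 carries H3. Two molecules stand on the product side. The first, `FC(F)(F)C(F)(F)[C@@H:10]1[CH2:8][O:3]1`, is an epoxide with a three-membered ring. The second, `CC(C)[C:6]([OH:5])=[O:1]`, is a carboxylic acid. The bonds C8-O3 and C10-O3 are new and close the epoxide ring, with O3 bridging the two former alkene carbons. The O3-O1 bond is gone, and O3 passes from O1 to the alkene. The O3-H3 bond is gone too, and H3 passes from O3 to O5, where the H3-O5 bond is new. The C8-C10 bond drops to a single bond. At the acid carbon, C6-O5 drops to a single bond and O1-C6 rises to a double bond. C10 is drawn as a stereocentre in the epoxide, with one configuration given. The energies are electronic, in the gas phase; reaction energies are differences between the separate, relaxed molecules of the two sides; the two levels differ in how the energy is computed, not in the structures: the geometries are those of B3LYP-D3(BJ)/def2-SVP. For this step the calculation gives a reaction energy of -46.1 kcal/mol at B3LYP-D3(BJ)/def2-SVP and of -47.1 kcal/mol at ωB97M-V/def2-TZVP; that is a shift of -1.0 kcal/mol. For this class (503 counted steps), the same change of level shifts the reaction energy by -2.0 kcal/mol in the median, by -2.8 kcal/mol to -1.4 kcal/mol in eight of ten; this step is among those counted and lies over that span. For a further step of this class, its reaction energy at B3LYP-D3(BJ)/def2-SVP less 2.0 kcal/mol stands for the one at ωB97M-V/def2-TZVP, usually to within 0.8 kcal/mol, as far as that span reaches from the median; such a margin covers the move from one level to the other and says nothing of the error left at the second. For this step the rule yields -46.1 kcal/mol less 2.0 kcal/mol, that is -48.1 kcal/mol, where ωB97M-V/def2-TZVP gives -47.1 kcal/mol; the difference, 1.0 kcal/mol, is outside the margin.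

How often such an estimate holds was counted on some computed cases of the class; for further cases it may hold less often.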